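Two bonds are at stake in `CC(=O)OC[C:4]#[C:5][C@@H:3](C)[O:2][CH:7]=[CH2:8]>>CC(=O)OC[C:4]([CH2:8][CH:7]=[O:2])=[C:5]=[CH:3]C`: C8-C4 forms and O2-C3 breaks. The vinyl end C8 has to reach C4, the alkyne carbon carrying the acetoxymethyl group, and O2 has to part from C3, the carbon bearing the methyl group. The drawing changes around them too: C7-O2 rises to a double bond, C8-C7 drops to a single bond, C3-C5 rises to a double bond, and C5-C4 drops to a double bond. At the transition state the reacting atoms form a ring of six atoms.

As drawn, from left to right, this step is a propargyl Claisen-type [3,3]-sigmatropic rearrangement to an allene. In the computed transition state, the group on the carbon losing its bond to oxygen is pseudo-equatorial: seen along the breaking bond, it lies farther than that carbon's hydrogen from the carbon beyond the oxygen; the pseudo-axial arrangement was not computed, so this barrier is that of the pseudo-equatorial arrangement alone and is not shown to be the reaction's lowest.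

Before I plan around a barrier, I want to know which barrier I am reading. How high is the climb? How far does the figure move from one kind of energy to the next? From which starting point is it counted?

One convention comes first: barriers are counted from the reactant at its lowest located minimum; unless something else is named they are given in electronic energy, in the gas phase, at ωB97M-V/def2-TZVP//B3LYP-D3(BJ)/def2-SVP. The saddle point stands at a barrier of 30.7 kcal/mol in electronic energy above the reactant at its lowest located minimum at ωB97M-V/def2-TZVP//B3LYP-D3(BJ)/def2-SVP in the gas phase. The next kind of energy brings in the vibrations at their zero point, and there the step has a barrier of 29.0 kcal/mol in electronic energy with zero-point energy above the reactant at its lowest located minimum at ωB97M-V/def2-TZVP//B3LYP-D3(BJ)/def2-SVP in the gas phase. Enthalpy comes next, with a barrier of 28.7 kcal/mol in enthalpy above the reactant at its lowest located minimum at ωB97M-V/def2-TZVP//B3LYP-D3(BJ)/def2-SVP in the gas phase. The free energy then shows a barrier of 29.5 kcal/mol in free energy (harmonic, 1 atm) above the reactant at its lowest located minimum at ωB97M-V/def2-TZVP//B3LYP-D3(BJ)/def2-SVP in the gas phase.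

The treatment of low modes after Grimme gives each vibration an entropy between that of a harmonic oscillator and that of a free rotor, closer to the rotor the softer the vibration, while zero-point energy and enthalpy stay harmonic. With that treatment the saddle point has a barrier of 29.3 kcal/mol in free energy (low modes after Grimme, 1 atm) above the reactant at its lowest located minimum at ωB97M-V/def2-TZVP//B3LYP-D3(BJ)/def2-SVP in the gas phase.

The standard state is the last setting to change. The harmonic treatment then gives a barrier of 29.5 kcal/mol in free energy (harmonic, 1 M) above the reactant at its lowest located minimum at ωB97M-V/def2-TZVP//B3LYP-D3(BJ)/def2-SVP in the gas phase. The treatment after Grimme gives a barrier of 29.3 kcal/mol in free energy (low modes after Grimme, 1 M) above the reactant at its lowest located minimum at ωB97M-V/def2-TZVP//B3LYP-D3(BJ)/def2-SVP in the gas phase.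

Every count so far starts from the reactant at its lowest located minimum. The path has a minimum of its own at its reactant end, and from that starting point the calculation gives a barrier of 29.1 kcal/mol in electronic energy above the minimum at the reactant end of the path at ωB97M-V/def2-TZVP//B3LYP-D3(BJ)/def2-SVP in the gas phase.

Where does the step lead? The step has a reaction energy of -23.2 kcal/mol in electronic energy between the minima at the two ends of the path at B3LYP-D3(BJ)/def2-SVP in the gas phase. It also has a reaction energy of -21.4 kcal/mol in electronic energy between the minima at the two ends of the path at ωB97M-V/def2-TZVP//B3LYP-D3(BJ)/def2-SVP in the gas phase.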